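Let us start with what is drawn on the board. Both members use the same diene, `[CH2:3]=[CH:5][C:1](=[CH2:9])F`, with fluorine on C1. The dienophile in the fluoro member is `[CH2:6]=[C:7](F)C(=O)OC`, and in the hydroxymethyl member it is `[CH2:6]=[C:7](CO)C(=O)OC`. Each dienophile carries the ester group on C7, and the other group on C7 is the one thing we vary: fluoro in one member, hydroxymethyl in the other. C7 is a reacting atom, so the change sits right on an atom that gains a bond. C3-C7 forms at that carbon, C9-C6 forms at the methylene end of the dienophile, and a ring of six atoms closes.

From the structures alone, one would expect fluorine on C7 to keep the dienophile electron-poor. Its orbital at C7 should stay well matched to the diene terminus C3. The forecaster reasoned that hydroxymethyl would behave like an alkyl group, a mild donor working against the ester. The forecaster judged that this carbon would also have to make room for the incoming C3. The forecaster concluded that the fluoro member would have the lower barrier, and it guessed a size for the gap.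

Barriers are counted from the separated molecules; unless something else is named they are given in electronic energy, in the gas phase, at ωB97M-V/def2-TZVP//B3LYP-D3(BJ)/def2-SVP. On the ordering of the pair, the blind forecast that the fluoro member would have the lower barrier does not hold: the barrier in electronic energy above the separated molecules at ωB97M-V/def2-TZVP//B3LYP-D3(BJ)/def2-SVP in the gas phase for the fluoro member, 20.1 kcal/mol, is higher than that for the hydroxymethyl member, 18.9 kcal/mol. The blind forecast of 2.5 kcal/mol for the gap by which the fluoro member would lie below the other, both barriers taken in electronic energy above the separated molecules at ωB97M-V/def2-TZVP//B3LYP-D3(BJ)/def2-SVP in the gas phase, came out 3.7 kcal/mol too large. With hydroxymethyl in place of fluoro on C7, the calculation finds that the barrier in electronic energy above the separated molecules at ωB97M-V/def2-TZVP//B3LYP-D3(BJ)/def2-SVP in the gas phase of the hydroxymethyl member lies 1.2 kcal/mol below that of the fluoro member.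

Now we go to the two transition states and take the bond at the changed carbon, C3-C7, beside its partner C9-C6. The charges are IAO charges and the bond orders are of Wiberg's kind, in the IAO basis, at B3LYP-D3(BJ)/def2-SVP. Placing each member on its path, the transition state is early in both members. For the two forming bonds, at the transition state of the fluoro member, C9-C6 is further along than C3-C7. Then the same two bonds in the other member: at the transition state of the hydroxymethyl member, C9-C6 is further along than C3-C7. Across the pair, the two members are about the same in the mean share of their change in bond order that the two forming bonds have made, the charge on C3, the charge on C9 and the synchronicity, all at the transition state.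

At the product end of the step, the reaction energy in electronic energy between the separate, relaxed molecules of the two sides at ωB97M-V/def2-TZVP//B3LYP-D3(BJ)/def2-SVP in the gas phase for the fluoro member, -49.2 kcal/mol, is lower than that for the hydroxymethyl member, -47.6 kcal/mol. A second pair of barriers goes on the board: the barrier in electronic energy above the separated molecules at B3LYP-D3(BJ)/def2-SVP in the gas phase for the fluoro member, 13.3 kcal/mol, and that for the hydroxymethyl member, 12.5 kcal/mol, are about the same.

We turn to the two carbons of the dienophile. The carbon that holds the group comes first: the charge on C7 at the transition state of the hydroxymethyl member, -0.09 e, is more negative than that at the transition state of the fluoro member, 0.21 e. Then the methylene end: the charge on C6 at the transition state of the fluoro member, -0.28 e, is more negative than that at the transition state of the hydroxymethyl member, -0.23 e. Does the charge on C6 go along with the barrier here?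

In this pair the lower barrier in electronic energy above the separated molecules at ωB97M-V/def2-TZVP//B3LYP-D3(BJ)/def2-SVP in the gas phase goes with the less negative charge on C6 at the transition state.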